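The groups on and next to the reacting atoms can be read off the reaction as drawn: `O=c1o[cH:2][cH:5][cH:7][cH:4]1.CN(C)[CH:8]=[CH2:9]>>CN(C)[C@@H:8]1[C@@H:2]2OC(=O)[C@@H:4]([CH:7]=[CH:5]2)[CH2:9]1`. The step drawn here, read from left to right, is a Diels-Alder reaction of a 2-pyrone with an alkene. In the pyrone `O=c1[cH:4][cH:7][cH:5][cH:2]o1`, C2 carries the ring oxygen and C4 is bonded to the carbonyl carbon of the lactone; C5 and C7 link C2 and C4, and each of these carbons bears one hydrogen. The alkene `[CH2:9]=[CH:8]N(C)C` has a dimethylamino group and one hydrogen on C8, while C9 is an unsubstituted methylene end. Two bonds form: C4-C9 joins the methylene end to the carbon next to the carbonyl group, and C2-C8 joins the carbon next to the ring oxygen to the carbon bearing the nitrogen. C5-C2 drops to a single bond, C4-C7 drops to a single bond, C9-C8 drops to a single bond, and C7-C5 rises to a double bond. The product `CN(C)[C@H:8]1[CH2:9][C@@H:4]2[CH:7]=[CH:5][C@H:2]1OC2=O` contains a new six-membered carbocycle of C2, C5, C7, C4, C9 and C8, with the lactone oxygen and carbonyl carbon bridging C2 and C4. Both barriers count from the separated molecules, at B3LYP-D3(BJ)/def2-SVP in the gas phase, with geometries and harmonic frequencies of that level; in this class two molecules meet at the saddle point. Vibrations keep half a quantum each even at absolute zero: the zero-point energy; its change on the way to the saddle point goes into the barrier. +1.3 kcal/mol: that is the correction of this step, whose barrier is 18.3 kcal/mol in electronic energy and 19.6 kcal/mol with zero-point energy. Among 180 steps of this class the correction runs from +1.3 kcal/mol to +1.7 kcal/mol in four cases of five, with +1.5 kcal/mol as its median; the step told here lies at the lower end of that range. An estimate for a further step of the class: its electronic barrier and 1.5 kcal/mol on top, give or take 0.2 kcal/mol; at least four counted steps in five bear that out. Tried on this step: 18.3 kcal/mol and 1.5 kcal/mol add up to 19.8 kcal/mol; the calculation gives 19.6 kcal/mol: 0.2 kcal/mol off, inside the margin.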